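The bonds to be made and broken stand in this labelled reaction: `C[Se@@:4](=[O:9])[CH2:8][CH2:3]C(F)(F)C(F)(F)F>>C[Se:4][OH:9].FC(F)(F)C(F)(F)[CH:3]=[CH2:8]`. As drawn, from left to right, this step is a selenoxide syn elimination. H3-O9 forms. H3-C3 breaks, and C8-Se4 breaks. The reactant `C[Se@@:4](=[O:9])[CH2:8][CH2:3]C(F)(F)C(F)(F)F` is a selenoxide: Se4 carries a methyl group, the oxygen O9 on a drawn double bond, and the methylene carbon C8. Se4 is drawn as a stereocentre. C8 is joined to C3, a second methylene carbon, which carries H3 and a pentafluoroethyl group. That group has two fluorines on the carbon bound to C3 and three on its terminal carbon. C3-C8 rises to a double bond, and Se4-O9 drops to a single bond. At the saddle point the reacting atoms Se4, O9, H3, C3 and C8 form a ring of five atoms. Two molecules come out. One is `C[Se:4][OH:9]`, in which Se4 holds the methyl group and O9, and O9 holds the former H3. The other is the alkene `[CH2:8]=[CH:3]C(F)(F)C(F)(F)F`, with a terminal methylene at C8 and the pentafluoroethyl group on C3. Nothing was optimised in a solvent model: the gas-phase geometries are kept, and the energy in such a model is computed on them as they are; one level serves throughout, B3LYP-D3(BJ)/def2-SVP, and the energies are electronic; a barrier is counted from the reactant at its lowest located minimum. This step's barrier is 17.4 kcal/mol in the gas phase and 19.4 kcal/mol in a conductor-like polarizable continuum model of acetonitrile: the change of medium shifts the barrier by +2.0 kcal/mol. With 134 steps of this class counted, the barrier shifts by a median of +2.1 kcal/mol, in eight of ten steps by +0.8 kcal/mol to +3.0 kcal/mol; this step, itself counted, lies within that span. With a further step of the class in view, the estimate of the barrier in the conductor-like model of acetonitrile is the value in the gas phase plus 2.1 kcal/mol; the margin on that is 1.3 kcal/mol, the farthest that the span runs from its median; the margin takes up the spread of the shift: how near a continuum model comes to a real solvent is another matter; more than half of the median shift is margin here (1.3 kcal/mol of 2.1 kcal/mol): the direction carries to a further step, the size much less so. For the step at hand, 17.4 kcal/mol plus 2.1 kcal/mol gives 19.5 kcal/mol, and the calculation in the conductor-like model of acetonitrile has 19.4 kcal/mol; the two lie 0.1 kcal/mol apart, inside the margin; without the 2.1 kcal/mol of the rule the gap is 2.0 kcal/mol.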